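A: How high is the barrier when this ring moves?

B: Begin with the drawing: `c1c(c(CN2C(c3c(c(Cl)cc([C@H:7](OC)[CH:8]4[CH2:2][CH2:3][N:6]([CH:1]5COC5)[CH2:4][CH2:5]4)c3Cl)CC2)=O)c([nH]c1C)=O)C`.

A: I see a saturated ring running C5-C4-N6-C3-C2-C8, with a bond from C8 back to C5 closing it. Nothing forms or breaks along the way.

B: What happens here is a piperidine ring passing out of its chair.

A: Where do the numbers come from?

B: The neural network potential OrbMol v2 produced energies and structures.

A: What sits on the ring?

B: N6 and C8 face each other across it, and each carries a group. On N6 hangs C1, a carbon of an oxetane ring. On C8 hangs C7, which holds a methoxy group and a chlorinated benzene ring. That benzene ring is fused to a lactam, and the lactam nitrogen leads through a methylene to a methylated pyridone. C2, C3, C4 and C5 are plain methylene groups that carry only hydrogens.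

A: The drawing fixes the configuration at C7, yet it leaves the ring's shape open. How do the two groups stand at the start?

B: C1 on N6 is equatorial and C7 on C8 is equatorial in the starting chair.

A: And what shape does the ring take as it moves?

B: The ring begins as a chair and ends as a twist-boat.

A: How far does the ring fold on the way?

B: The total pucker of the ring moves from 0.58 Å through 0.60 Å at the saddle to 0.78 Å.

A: Does N6 change its geometry during the fold?

B: At the transition state the total of the bond angles around N6 comes to 330°; it is about 330° in the chair and about 335° in the twist-boat.

A: What level do those energies stand for?

B: The potential stands in for ωB97M-V in def2-TZVPD.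

A: Then give me the energies, and tell me how they are counted.

B: Energies are gas-phase electronic energy, measured from the starting minimum.

A: And the climb?

B: The ring crosses a barrier of 11.2 kcal/mol.

A: How firm is that figure?

B: The path was followed from a single initial conformer.

A: Where does the step finish?

B: The step ends 5.9 kcal/mol above its start. The twist-boat stays behind a return barrier of 5.3 kcal/mol.

A: Does the walk reach the second chair?

B: The inverted chair lies beyond this step and was not computed.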